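I start with the drawing: `C[C:4](=O)[O:3]/[CH:2]=[CH:1]\[C:5](C1CC1)=[O:7]>>C[C:4](=O)[O:7]/[C:5](C1CC1)=[CH:1]\[CH:2]=[O:3]`. On the left an acetyl group sits on O3. O3 is attached to C2, C2 is double-bonded to C1, and C1 is joined to C5. C5 carries the cyclopropyl ring and the carbonyl oxygen O7. On the right the acetyl carbon C4 sits on O7, and C2 is an aldehyde carbon. I commit to the bond list. O7-C4 forms and O3-C4 breaks. C5-C1 rises to a double bond, and so does C2-O3. O7-C5 drops to a single bond, and so does C1-C2.

As drawn, from left to right, this step is a 1,5-shift of an acyl group between the two oxygens of an enol ester of a 1,3-dicarbonyl compound.

What should the two ends cost? The forecaster reasoned that a ketone has a stronger carbon-oxygen double bond than an aldehyde. The forecaster reasoned that the reactant would also give up the conjugation of its ketone with the cyclopropyl ring. The product was expected to gain a more substituted double bond. The forecaster concluded that the losses should outweigh that gain, with the product expected to lie above the reactant. For the barrier, the forecaster pictured C4 forced into a bridging position between the two oxygens. The conjugated chain was expected to distort as well.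

Time for energies. Energies are given in electronic energy at ωB97M-V/def2-TZVP//B3LYP-D3(BJ)/def2-SVP in the gas phase, unless something else is named, and a barrier is counted from the reactant at its lowest located minimum.

I take the bare electronic energy as my base, and the calculation gives a barrier of 16.2 kcal/mol in electronic energy above the reactant at its lowest located minimum at ωB97M-V/def2-TZVP//B3LYP-D3(BJ)/def2-SVP in the gas phase. The blind forecast of 27.0 kcal/mol for the barrier in electronic energy above the reactant at its lowest located minimum at ωB97M-V/def2-TZVP//B3LYP-D3(BJ)/def2-SVP in the gas phase lies 10.8 kcal/mol over the calculated value.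

I go on to the other kinds of energy, one at a time. With zero-point energy I have a barrier of 15.7 kcal/mol in electronic energy with zero-point energy above the reactant at its lowest located minimum at ωB97M-V/def2-TZVP//B3LYP-D3(BJ)/def2-SVP in the gas phase. Enthalpy comes next, with a barrier of 15.0 kcal/mol in enthalpy above the reactant at its lowest located minimum at ωB97M-V/def2-TZVP//B3LYP-D3(BJ)/def2-SVP in the gas phase. The harmonic free energy shows a barrier of 17.9 kcal/mol in free energy (harmonic, 1 atm) above the reactant at its lowest located minimum at ωB97M-V/def2-TZVP//B3LYP-D3(BJ)/def2-SVP in the gas phase. The low-mode treatment shows a barrier of 16.9 kcal/mol in free energy (low modes after Grimme, 1 atm) above the reactant at its lowest located minimum at ωB97M-V/def2-TZVP//B3LYP-D3(BJ)/def2-SVP in the gas phase.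

One choice remains for a free energy. The standard state of a free energy names the reference concentration of each dissolved species, and that free energy is counted at this concentration. On the molar standard state, the harmonic treatment shows a barrier of 17.9 kcal/mol in free energy (harmonic, 1 M) above the reactant at its lowest located minimum at ωB97M-V/def2-TZVP//B3LYP-D3(BJ)/def2-SVP in the gas phase. The low-mode treatment there shows a barrier of 16.9 kcal/mol in free energy (low modes after Grimme, 1 M) above the reactant at its lowest located minimum at ωB97M-V/def2-TZVP//B3LYP-D3(BJ)/def2-SVP in the gas phase.

Now the zero of the count. The end of the path is a starting point of its own, and it carries a barrier of 14.7 kcal/mol in electronic energy above the minimum at the reactant end of the path at ωB97M-V/def2-TZVP//B3LYP-D3(BJ)/def2-SVP in the gas phase.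

I turn to where the step leads. The path ends with a reaction energy in electronic energy between the minima at the two ends of the path at ωB97M-V/def2-TZVP//B3LYP-D3(BJ)/def2-SVP in the gas phase that comes to 1.5 kcal/mol. The geometry method gives a reaction energy in electronic energy between the minima at the two ends of the path at B3LYP-D3(BJ)/def2-SVP in the gas phase that comes to 0.7 kcal/mol. I also find a reaction energy in electronic energy between the separate, relaxed molecules of the two sides at ωB97M-V/def2-TZVP//B3LYP-D3(BJ)/def2-SVP in the gas phase that comes to 3.0 kcal/mol. The blind forecast of 2.0 kcal/mol for the reaction energy in electronic energy between the separate, relaxed molecules of the two sides at ωB97M-V/def2-TZVP//B3LYP-D3(BJ)/def2-SVP in the gas phase lies 1.0 kcal/mol under the calculated value and counts as a hit.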